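Look at the reaction as drawn: `COc1ccc(-n2c(S[C@@H](C)C(=O)N(C[CH:9]=[CH2:8])c3c(Br)ccc(Br)[c:4]3)nc3ccccc32)cc1>>COc1ccc(-n2c(S[C@@H](C)C(=O)N3C[C@H:9]([CH2:8])[c:4]4c(Br)ccc(Br)c43)nc3ccccc32)cc1`. C4 is the carbon with the unpaired electron, and it belongs to the benzene ring that carries two bromine atoms. On one side of C4 stands the ring carbon that bears the amide nitrogen; on the other stands a ring carbon that bears bromine. That same nitrogen carries the allyl group: a methylene links it to C9, and C9 is doubly bonded to the terminal C8. The nitrogen's acyl group, with its sulfur-bearing stereocentre, holds none of the reacting atoms.

What has to change? C9-C4 forms, and C8-C9 drops to a single bond. No bond breaks. In the product, C9 is a ring carbon and C8 is a methylene carbon with the unpaired electron. As drawn, the step is an attack of an aryl radical on an allyl group that closes a five-membered ring.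

Two questions are open. How close are C9 and C4 at the saddle, and how long is C8-C9 there? The computation yields C9-C4 at 2.35 Å at the transition state and a C8-C9 distance of 1.34 Å in the transition state. For comparison, the reactant has C8-C9 of length 1.32 Å at the start of the path. The product has a C9-C4 separation of 1.52 Å in the path's last minimum and a C8-C9 distance of 1.49 Å at the product end.

How high is the step? Now for the height: the zero is the path's first minimum, in gas-phase electronic energy. Behind both energies and geometries stands OrbMol v2, a neural network potential. For this closure you get a barrier of 2.3 kcal/mol. And where does the step finish? It closes with a reaction energy that comes to -34.9 kcal/mol between the path's two minima. One starting conformer underlies the barrier. The potential was trained to match ωB97M-V/def2-TZVPD.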